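Which bonds have to be made and broken in `C/[C:9](C1OCCO1)=[S+:4]\[O-:2].COC(=O)[CH:8]=[CH2:1]>>COC(=O)[C@H:8]1[O:2][S:4][C@@:9](C)(C2OCCO2)[CH2:1]1`, and what barrier does the calculation give for this step?

The step drawn here, read from left to right, is a 1,3-dipolar cycloaddition of a sulfine (a thiocarbonyl oxide) to an alkene.

Two bonds have to be made, C9-C1 and O2-C8. C9-S4 drops to a single bond, and C1-C8 drops to a single bond. S4-O2 is drawn as a single bond on both sides of the arrow, and none of the bonds drawn in the two reactants breaks outright.

The sulfine `C/[C:9](C1OCCO1)=[S+:4]\[O-:2]` has C9 doubly bonded to S4, and S4 singly bonded to O2; S4 bears the positive formal charge and O2 the negative one. Beyond S4, C9 carries two groups: a methyl group and a dioxolane ring, five-membered with two oxygen atoms, attached through the ring carbon that stands between those oxygens. The alkene `COC(=O)[CH:8]=[CH2:1]` is methyl acrylate. Its C1 is a methylene end with two hydrogens, and its C8 bears one hydrogen and the methyl ester group, whose carbonyl carbon is bonded directly to C8.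

The two molecules join in one orientation: C9 of the sulfine bonds to the methylene end C1, and O2 bonds to the ester-bearing C8. The transition state is endo, with the ester carbonyl group s-cis to the reacting C1-C8 double bond, and at it the reacting atoms form a ring of five atoms.

New in the product is a saturated ring running O2, S4, C9, C1, C8 and back to O2, with both formal charges gone. C8 now bears O2, and C9 now bears C1 beside its methyl group and dioxolane ring; both carbons are stereocentres as drawn.

Counted from the separated molecules: electronic energies, gas phase, geometries from B3LYP-D3(BJ)/def2-SVP throughout. This step's barrier reads 19.4 kcal/mol at M06-2X/def2-TZVP and 19.0 kcal/mol at ωB97M-V/def2-TZVP, a move by -0.4 kcal/mol. Of its class 423 steps are computed alike: for them that move has a median of +0.3 kcal/mol, and eight of ten lie between -0.3 kcal/mol and +0.8 kcal/mol: this step lies under the lower end of that span. A small median move, +0.3 kcal/mol: on a next step of this class computed alike allow for 0.6 kcal/mol around the barrier at M06-2X/def2-TZVP with the median added: so near the sum came to the barrier at ωB97M-V/def2-TZVP in eight of ten or more of these steps. This step's own sum, 19.7 kcal/mol, misses its barrier at ωB97M-V/def2-TZVP by 0.7 kcal/mol: more than the allowance.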